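In `[N-:3]=[N+:7]=[O:5].CCC[C:9]#[C:8]C>>CCC[c:9]1[o:5][n:7][n:3][c:8]1C`, the bonds to be made are O5-C9 and N3-C8. As drawn, from left to right, this step is a 1,3-dipolar cycloaddition of nitrous oxide to an alkyne. Nitrous oxide is a chain of three atoms, N3, N7 and O5, drawn with a formal negative charge on the terminal N3 and a formal positive charge on the central N7. Its partner is an open-chain alkyne with the triple bond C9-C8 inside the carbon chain. C8 carries a methyl group and C9 carries a propyl group. The product is an oxadiazole, a neutral five-membered ring of O5, N7, N3, C8 and C9, and it keeps the methyl group on C8 and the propyl group on C9. The oxygen end of the chain is thus bound to the propyl-bearing carbon, and the nitrogen end to the methyl-bearing carbon. No bond breaks as drawn. O5-N7, a double bond in nitrous oxide, drops to a single bond. C9-C8, triple in the alkyne, is a double bond in the ring's alternating drawing. Both formal charges are gone on the product side. Both reaction energies are taken between the separate, relaxed molecules of the two sides, the reactant side's energy being taken off the product side's; throughout this class two molecules become one; the geometries, the harmonic frequencies and the energies all come from one level, B3LYP-D3(BJ)/def2-SVP in the gas phase. This step has an electronic reaction energy of -45.1 kcal/mol; with zero-point energy it stands at -41.7 kcal/mol: a correction of +3.4 kcal/mol. Every vibration keeps some energy even at absolute zero, its zero-point energy; where two molecules join, part of their translation and rotation turns into new vibrations, which add to the product side's zero-point energy. Leaving the class aside and counting all 22,029 computed steps in which two molecules become one, none larger than 28 non-hydrogen atoms, the corrections have their median at +4.5 kcal/mol; +3.4 kcal/mol to +5.6 kcal/mol holds four in five; without a class to go by, the estimate is the electronic reaction energy plus 4.5 kcal/mol, give or take 1.1 kcal/mol. That margin comes from the classes counted, most of them cycloadditions, and holds less often outside them. Among 56 counted steps of this class the median correction is +3.5 kcal/mol; +3.2 kcal/mol to +3.9 kcal/mol holds four in five; this step's own correction lies inside that range. On a further step of the class the estimate of the reaction energy with zero-point energy is its electronic reaction energy plus 3.5 kcal/mol, give or take 0.4 kcal/mol (how far that range reaches from its median); neither margin says how accurate a reaction energy is at this level: each measures the spread of the correction. For this step the coarser estimate is -40.6 kcal/mol, the computed value -41.7 kcal/mol: 1.1 kcal/mol away, inside the coarser rule's margin of 1.1 kcal/mol. With the class known, -45.1 kcal/mol plus 3.5 kcal/mol comes to -41.6 kcal/mol, which leaves 0.1 kcal/mol to the computed -41.7 kcal/mol, inside the class's margin of 0.4 kcal/mol; of the two the class's rule lands nearer.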